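Which bonds have to be made and broken in `c1ccc(Oc2ccc[n:6][c:3]2[N:7]=[N+:2]=[N-:8])cc1>>c1ccc(Oc2ccc[n:6]3[n:8][n:2][n:7][c:3]23)cc1`? One bond has to be made, N6-N8: the ring nitrogen N6 takes hold of N8, the terminal nitrogen of the azide group on C3. No bond breaks outright. C3-N7 gains double-bond character, and N2-N7 and N2-N8 lose bond order.

Reading the two sides as drawn, the chain N7, N2, N8 stays connected, and its far end closes onto the ring nitrogen. C3, N7, N2, N8 and N6 then make a five-membered ring, fused to the six-membered ring that was there all along. The phenoxy group stays on the neighbouring carbon on both sides.

As drawn, from left to right, this step is an azide-tetrazole ring closure.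

The saddle point and the minima on both sides were optimised at B3LYP-D3(BJ)/def2-SVP, and each further level here is a single point on those geometries. How high is the barrier, which side of the step lies lower in energy, and how much do those numbers differ from one level to the next?

Start with the level of the geometries. Throughout, what follows is electronic energy at B3LYP-D3(BJ)/def2-SVP in the gas phase wherever nothing else is named, with each barrier counted from the reactant at its lowest located minimum. The calculation gives a barrier in electronic energy above the reactant at its lowest located minimum at B3LYP-D3(BJ)/def2-SVP in the gas phase that comes to 20.6 kcal/mol. Beside it stands a reaction energy in electronic energy between the separate, relaxed molecules of the two sides at B3LYP-D3(BJ)/def2-SVP in the gas phase that comes to 1.4 kcal/mol.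

What does B3LYP-D3(BJ)/6-31G(d) give on those geometries? Here the saddle point has a barrier in electronic energy above the reactant at its lowest located minimum at B3LYP-D3(BJ)/6-31G(d)//B3LYP-D3(BJ)/def2-SVP in the gas phase that comes to 17.9 kcal/mol. The two ends of the step are separated by a reaction energy in electronic energy between the separate, relaxed molecules of the two sides at B3LYP-D3(BJ)/6-31G(d)//B3LYP-D3(BJ)/def2-SVP in the gas phase that comes to -2.0 kcal/mol. Set against B3LYP-D3(BJ)/def2-SVP, B3LYP-D3(BJ)/6-31G(d)//B3LYP-D3(BJ)/def2-SVP lowers the barrier, counted from the reactant at its lowest located minimum, by 2.7 kcal/mol, both in electronic energy in the gas phase.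

What does PBE0-D3(BJ)/def2-SVP give on the same geometries? The answer on those geometries is a barrier in electronic energy above the reactant at its lowest located minimum at PBE0-D3(BJ)/def2-SVP//B3LYP-D3(BJ)/def2-SVP in the gas phase that comes to 20.9 kcal/mol. For the two ends it yields a reaction energy in electronic energy between the separate, relaxed molecules of the two sides at PBE0-D3(BJ)/def2-SVP//B3LYP-D3(BJ)/def2-SVP in the gas phase that comes to -2.8 kcal/mol. Set against B3LYP-D3(BJ)/def2-SVP, PBE0-D3(BJ)/def2-SVP//B3LYP-D3(BJ)/def2-SVP moves the barrier, counted from the reactant at its lowest located minimum, by 0.3 kcal/mol, which counts as about the same, both in electronic energy in the gas phase.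

And ωB97X-D/def2-SVP, on the same structures? Its answer is a barrier in electronic energy above the reactant at its lowest located minimum at ωB97X-D/def2-SVP//B3LYP-D3(BJ)/def2-SVP in the gas phase that comes to 22.1 kcal/mol. The ends of the step stand at a reaction energy in electronic energy between the separate, relaxed molecules of the two sides at ωB97X-D/def2-SVP//B3LYP-D3(BJ)/def2-SVP in the gas phase that comes to -2.6 kcal/mol. Set against B3LYP-D3(BJ)/def2-SVP, ωB97X-D/def2-SVP//B3LYP-D3(BJ)/def2-SVP raises the barrier, counted from the reactant at its lowest located minimum, by 1.4 kcal/mol, both in electronic energy in the gas phase.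

What does M06-2X/def2-TZVP give? For the ring closure there is a barrier in electronic energy above the reactant at its lowest located minimum at M06-2X/def2-TZVP//B3LYP-D3(BJ)/def2-SVP in the gas phase that comes to 23.7 kcal/mol, and with it a reaction energy in electronic energy between the separate, relaxed molecules of the two sides at M06-2X/def2-TZVP//B3LYP-D3(BJ)/def2-SVP in the gas phase that comes to -1.9 kcal/mol. Set against B3LYP-D3(BJ)/def2-SVP, M06-2X/def2-TZVP//B3LYP-D3(BJ)/def2-SVP raises the barrier, counted from the reactant at its lowest located minimum, by 3.1 kcal/mol, both in electronic energy in the gas phase.

And what does ωB97M-V/def2-TZVP give? On these geometries the calculation has a barrier in electronic energy above the reactant at its lowest located minimum at ωB97M-V/def2-TZVP//B3LYP-D3(BJ)/def2-SVP in the gas phase that comes to 20.3 kcal/mol. The ends of the step come out at a reaction energy in electronic energy between the separate, relaxed molecules of the two sides at ωB97M-V/def2-TZVP//B3LYP-D3(BJ)/def2-SVP in the gas phase that comes to -4.2 kcal/mol. Set against B3LYP-D3(BJ)/def2-SVP, ωB97M-V/def2-TZVP//B3LYP-D3(BJ)/def2-SVP moves the barrier, counted from the reactant at its lowest located minimum, by 0.4 kcal/mol, which counts as about the same, both in electronic energy in the gas phase.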